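Notes to self on this step. Start at the reactant end, with the anion `C[C:8](=O)[O:4][N-:7][C:2](=[O:9])[CH2:5]c1ccccc1F`, every bond as drawn. The formal negative charge sits on N7. N7 has two neighbours, O4 and C2. O4 carries the acetyl group through C8. C2 is a carbonyl carbon, double-bonded to O9, with the methylene carbon C5 as its other substituent. C5 in turn bears a benzene ring with a fluorine on the ring carbon next to the point of attachment. The whole step as drawn: `C[C:8](=O)[O:4][N-:7][C:2](=[O:9])[CH2:5]c1ccccc1F>>C[C:8](=O)[O-:4].Fc1ccccc1[CH2:5][N:7]=[C:2]=[O:9]`. As drawn, from left to right, this step is a Lossen rearrangement of an O-acyl hydroxamate anion to an isocyanate and a carboxylate ion.

Compare the two sides atom by atom. On the right, C5 is bonded to N7 and no longer to C2, so C5-N7 forms and C5-C2 breaks. N7 has also parted from O4: N7-O4 breaks, and O4 stays with C8 as the carboxylate ion, where the formal negative charge now stands. C2 is then bonded to N7 and O9 alone, and C2-N7 rises to a double bond. The fluorinated ring travels with C5 onto the isocyanate. What I want from the calculation is the height of the climb, the place of the transition state along the path, and the sequence of the changes around N7.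

For the energies: what follows is electronic energy at B3LYP-D3(BJ)/ma-def2-SVP (with p functions on hydrogen) in a conductor-like polarizable continuum model of water wherever nothing else is named, with each barrier counted from the minimum at the reactant end of the path; the geometries were optimised in that medium too. For the bonds: by bond order is meant the Wiberg bond order in the IAO basis, by charge the IAO charge.

The atom to watch is N7, which has to part from O4 and take up C5. 25% into the stretch of the path in which the bonds change, the electronic energy at B3LYP-D3(BJ)/ma-def2-SVP (with p functions on hydrogen) in a conductor-like polarizable continuum model of water stands at 21.6 kcal/mol above the minimum at the reactant end of the path; C5-N7 is 2.21 Å long (bond order 0.11), C5-C2 is 1.64 Å long (0.77), N7-O4 is 1.95 Å long (0.54).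

Where does the transition state lie? The transition state lies at 42% of the stretch of the path in which the bonds change. How high does it stand? The calculation finds a barrier in electronic energy above the minimum at the reactant end of the path at B3LYP-D3(BJ)/ma-def2-SVP (with p functions on hydrogen) in a conductor-like polarizable continuum model of water that comes to 27.2 kcal/mol. Beside it stands a barrier in electronic energy above the minimum at the reactant end of the path at ωB97M-V/def2-TZVP//B3LYP-D3(BJ)/ma-def2-SVP (with p functions on hydrogen) in a conductor-like polarizable continuum model of water that comes to 31.2 kcal/mol. How much of the change in C5-N7, C5-C2 and N7-O4 has happened at that point? The three forming and breaking bonds have made 49% of their change in bond order at the transition state, on average: by that measure (under 40% early, over 60% late) it is central; where it lies on the way, in per cent of the stretch, is another measure.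

And do those bonds change together or one after the other? Along the path N7-O4 changes before C5-N7. The path runs in one stage.

Back to C5 and N7, the pair that the drawing joins. 100% into the stretch of the path in which the bonds change, the electronic energy at B3LYP-D3(BJ)/ma-def2-SVP (with p functions on hydrogen) in a conductor-like polarizable continuum model of water stands at 11.5 kcal/mol below the minimum at the reactant end of the path; C5-N7 is 1.52 Å long (bond order 0.88), C5-C2 is 2.15 Å long (0.05), N7-O4 is 2.77 Å long (0.01). The point at 100% of that stretch is not the path's end: its energy stands 19.7 kcal/mol above the minimum at the product end of the path. The step comes with a reaction energy in electronic energy between the minima at the two ends of the path at B3LYP-D3(BJ)/ma-def2-SVP (with p functions on hydrogen) in a conductor-like polarizable continuum model of water that comes to -31.2 kcal/mol.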